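The forecaster in this case could see the two structures, the bonds that change, the level, the medium and what was asked of it; it could see no number from the calculation. Partner A is `C[C:5](F)=[C:3]=O`, which bears C3 and C5, and partner B is `CCC[CH:7]=[O:2]`, which bears O2 and C7. In partner A, C5 carries a methyl group and a fluorine atom and is double bonded to C3, which is also double bonded to an oxygen atom. In partner B, C7 carries a propyl chain and a hydrogen atom and is double bonded to O2. The product drawn for this step holds a four-membered ring, with the methyl group and the fluorine atom on one ring carbon and the propyl chain on its neighbour. C5-C7 and C3-O2 are the new bonds of that ring. C5-C3 drops to a single bond, and C7-O2 drops to a single bond.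

From these structures alone the forecaster reasoned that C3 should be the strongly electrophilic site and that O2 should be the natural nucleophile. The forecaster thought that the fluorine on C5 would sharpen the electrophilicity at C3. It expected C3-O2 to be mostly formed at the transition state, and it expected C5-C7 to be still long there. The forecaster judged the step to be hard because the oxygen of partner B would be a weak nucleophile and the ring being built would cost energy. It expected a free-energy barrier in keeping with so hard a step. The forecaster concluded that the transition state should be central overall because one bond would be well advanced and the other would be far from formed.

The height of the climb is the first matter to settle. Barriers are counted from the complex of the two partners; unless something else is named they are given in free energy (harmonic, 1 M), in the gas phase, at M06-2X/def2-TZVP//B3LYP-D3(BJ)/def2-SVP. With the saddle point and the minima on both sides kept as optimised at B3LYP-D3(BJ)/def2-SVP, the barrier in free energy (harmonic, 1 M) above the complex of the two partners in the gas phase comes to 21.8 kcal/mol at B3LYP-D3(BJ)/def2-SVP, 22.8 kcal/mol at B3LYP/6-31G(d), 18.7 kcal/mol at PBE0-D3(BJ)/def2-SVP, 19.0 kcal/mol at PBE0-D3(BJ)/def2-TZVP and 24.3 kcal/mol at M06-2X/def2-TZVP. The blind forecast of 32.0 kcal/mol for the barrier in free energy (harmonic, 1 M) above the complex of the two partners at M06-2X/def2-TZVP//B3LYP-D3(BJ)/def2-SVP in the gas phase was 7.7 kcal/mol too high. For the step as a whole, the calculation has a -33.3 kcal/mol reaction energy in free energy (harmonic, 1 M) between the minima at the two ends of the path at M06-2X/def2-TZVP//B3LYP-D3(BJ)/def2-SVP in the gas phase.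

Distortion of the two partners is the next matter. The electronic distortion energy of partner A at B3LYP-D3(BJ)/def2-SVP in the gas phase, 23.4 kcal/mol, is larger than that of partner B, 6.8 kcal/mol. Set against both stands an electronic interaction energy of -18.3 kcal/mol between the two distorted partners at the transition state at B3LYP-D3(BJ)/def2-SVP in the gas phase.

The geometry of the saddle point comes next. The optimised structure has C5-C7 measuring 2.59 Å at the transition state. The forecast of 2.35 Å for C5-C7 was 0.24 Å too short. The other new bond, in the same structure, has C3-O2 measuring 1.61 Å. The forecast of 1.85 Å for C3-O2 was 0.24 Å too long. The finished ring has C5-C7 measuring 1.55 Å at the product end of the path and C3-O2 measuring 1.36 Å.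

Charge and bonding remain. By bond order is meant the Wiberg bond order in the IAO basis, by charge the IAO charge, at B3LYP-D3(BJ)/def2-SVP. On charge, partner B has given up 0.16 e of charge at the transition state, and partner A has taken up 0.16 e of charge at the transition state. Within partner B, the calculation places O2 with a charge of -0.38 e at the reactant end of the path, then O2 with a charge of -0.30 e at the transition state. Within partner A, it places C3 with a charge of 0.39 e at the reactant end of the path, then C3 with a charge of 0.39 e at the transition state.

The bonds themselves close the account. The two new ones stand as C5-C7 with a bond order of 0.23 and C3-O2 with a bond order of 0.60. The two drawn double in the partners stand as C5-C3 with a bond order of 1.35 and C7-O2 with a bond order of 1.41. C5-C7 stands at 24% of its change in bond order, and C3-O2 stands at 55% of its change in bond order. The two forming bonds have made 40% of their change in bond order on average, and the calculation assigns a synchronicity of 0.61 at the transition state. The blind forecast that the transition state would be central does not hold: this is an early transition state.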